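Seeing a butadiene with bromine on one end carbon and an acrylate ester as its counterpart, the forecaster thought of a ring closure in which both new carbon-carbon bonds are made in one go. The forecaster reasoned that bromine would do the four-carbon piece no great service as a helper, so the climb should not be an easy one. It reasoned further that the meeting of the bromine-bearing carbon with the ester-bearing carbon would be the awkward contact, and that this bond should stay the longer of the two at the top of the climb. The forecaster argued that the ester-bearing carbon should be the less reactive end of the acrylate, and that the link between the two unsubstituted ends would therefore be the tighter one. The forecaster also expected that turning the bromine out of the way of the ester would add to the cost of the climb. With both new bonds still stretched and both molecules keeping their original build, the forecaster pictured a transition state that would come early on the way to the ring.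

Now the structures themselves. To fix the names, partner A is `[CH2:7]=[CH:6]/[CH:3]=[CH:9]/Br`, which bears C3, C6, C7 and C9, and partner B is `[CH2:4]=[CH:8]C(=O)OCC#N`, which bears C4 and C8. The whole change is `Br/[CH:9]=[CH:3]/[CH:6]=[CH2:7].N#CCOC(=O)[CH:8]=[CH2:4]>>N#CCOC(=O)[C@@H:8]1[C@H:9](Br)[CH:3]=[CH:6][CH2:7][CH2:4]1`. C7-C4 forms and C9-C8 forms, so a six-membered carbon ring closes, with bromine and the ester group on neighbouring ring carbons in `N#CCOC(=O)[C@H:8]1[CH2:4][CH2:7][CH:6]=[CH:3][C@H:9]1Br`. Inside the ring, C6-C3 rises to a double bond. C7-C6 drops to a single bond, C3-C9 drops to a single bond and C4-C8 drops to a single bond. At the saddle point the reacting atoms form a ring of six, in the endo arrangement, with partner A in its s-cis form.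

What do the new bonds look like at that point? The optimised structure has C7-C4 measuring 2.04 Å at the transition state. On this bond, the forecast of 2.20 Å for C7-C4 is 0.16 Å longer than the calculated value. The other contact comes out as C9-C8 measuring 2.53 Å. The forecast of 2.50 Å for C9-C8 is 0.03 Å shorter than the calculated value and counts as a hit.

How far has the bonding come? A word on terms: by bond order is meant the Wiberg bond order in the IAO basis, by charge the IAO charge, at B3LYP-D3(BJ)/def2-SVP. Counted that way, C7-C4 stands at 47% of its change in bond order at the transition state, and C9-C8 stands at 22% of its change in bond order. Over the pair, the two forming bonds have made 35% of their change in bond order on average. As to where the saddle point lies on the path, the blind forecast that the transition state would be early holds: the transition state is early.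

That leaves the height of the climb. For the energies, what follows is electronic energy at ωB97M-V/def2-TZVP on geometries from B3LYP-D3(BJ)/def2-SVP in the gas phase wherever nothing else is named, with each barrier counted from the separated molecules. The geometry's own method yields a 6.5 kcal/mol barrier in electronic energy above the separated molecules at B3LYP-D3(BJ)/def2-SVP in the gas phase. Split into its parts, the calculation charges an electronic distortion energy of partner A of 18.7 kcal/mol at B3LYP-D3(BJ)/def2-SVP in the gas phase. Bending the other molecule costs an electronic distortion energy of partner B of 11.1 kcal/mol at B3LYP-D3(BJ)/def2-SVP in the gas phase. Against these stands an electronic interaction energy of -23.4 kcal/mol between the two distorted partners at the transition state at B3LYP-D3(BJ)/def2-SVP in the gas phase. With the reference method, the calculation finds a 14.4 kcal/mol barrier in electronic energy above the separated molecules at ωB97M-V/def2-TZVP//B3LYP-D3(BJ)/def2-SVP in the gas phase. Set against that figure, the blind forecast of 22.0 kcal/mol for the barrier in electronic energy above the separated molecules at ωB97M-V/def2-TZVP//B3LYP-D3(BJ)/def2-SVP in the gas phase lies 7.6 kcal/mol over the calculated value.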